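The question: what barrier does the step `[N-:4]=[N+:2]=[O:8].COC(=O)[C:6](NC(C)=O)=[CH2:5]>>COC(=O)[C@:6]1(NC(C)=O)[O:8][N:2]=[N:4][CH2:5]1` carry, and where does that step stand among others of its class? As drawn, from left to right, this step is a 1,3-dipolar cycloaddition of nitrous oxide to an alkene.

Two bonds have to be made, O8-C6 and N4-C5. In the same step O8-N2 drops to a single bond and C6-C5 drops to a single bond. The dipole, `[N-:4]=[N+:2]=[O:8]`, is nitrous oxide, an open chain of three atoms with N2 in the middle and N4 and O8 at the ends. As drawn, N2 has a double bond to each neighbour and carries the formal positive charge, while N4 carries the formal negative charge and O8 carries none. The alkene, `[CH2:5]=[C:6](NC(C)=O)C(=O)OC`, has its double bond between C5 and C6. C5 is a methylene end with two hydrogens and no substituent. C6 carries two groups: a methyl ester group, attached through its carbonyl carbon, and an acetamido group, attached through a nitrogen that also bears one hydrogen. The two ends of the chain are paired with the two ends of the alkene: O8 with C6, the carbon bearing both groups, and N4 with the methylene end C5. At the saddle point the reacting atoms form a ring of five atoms. New in the product, `COC(=O)[C@@:6]1(NC(C)=O)[CH2:5][N:4]=[N:2][O:8]1`, is a five-membered ring with a double bond between its two nitrogens and no formal charges. C6 now bears O8, C5, the ester group and the acetamido group, and it is drawn as a stereocentre of one configuration.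

Electronic energies in the gas phase, barriers from the separated molecules; both levels on geometries from B3LYP-D3(BJ)/def2-SVP. The barrier of this step: 31.3 kcal/mol at M06-2X/def2-TZVP; 28.3 kcal/mol at ωB97M-V/def2-TZVP; the move, -3.0 kcal/mol. Its class, 75 steps computed alike, has a median of -3.1 kcal/mol for that change, with eight of ten from -3.5 kcal/mol to -2.7 kcal/mol: this step lies inside that span. What to allow for on a next step of this class computed alike: 0.4 kcal/mol around the barrier at M06-2X/def2-TZVP with the class's median added, as in eight of ten or more of these steps. For this step too the sum came within the allowance: 28.2 kcal/mol, 0.1 kcal/mol from its barrier at ωB97M-V/def2-TZVP.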